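Notes to self, on this step: `CC(=O)OC[C:3](COC(C)=O)=[C:5]=O.FC(F)(F)[C:9]#[CH:6]>>CC(=O)OC[C:3]1(COC(C)=O)[C:5](=O)[CH:6]=[C:9]1C(F)(F)F`. Groups on the reacting atoms come first. Partner A is `CC(=O)OC[C:3](=[C:5]=O)COC(C)=O`, which bears C3 and C5, and partner B is `[CH:6]#[C:9]C(F)(F)F`, which bears C6 and C9. C3 carries two arms, each a methylene group capped by an acetate ester, and it is double-bonded to C5. C5 carries the ketene oxygen and nothing else besides C3. Across the alkyne, C9 bears the trifluoromethyl group and C6 bears the hydrogen.

Two bonds form, C3-C9 and C5-C6, so a four-membered ring closes. C3-C5 drops to a single bond, and the triple bond C6-C9 ends up double in the drawn product. The step drawn here, read from left to right, is a [2+2] cycloaddition of a ketene with an alkyne to a cyclobutenone.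

Open questions. Which partner hands electrons to the other? Do the two new bonds grow at one pace, and if they differ, which one comes first? How high is the climb, and where does it end?

Frontier orbitals offer one handle on the electrons: the gap from the HOMO of partner B to the LUMO of partner A at B3LYP-D3(BJ)/def2-SVP, 7.7 eV, is larger than the gap from the HOMO of partner A to the LUMO of partner B at B3LYP-D3(BJ)/def2-SVP, 6.2 eV.

Now the saddle point, which has a single imaginary frequency of 174i cm-1. How long are the new bonds there? The optimised structure has 2.66 Å for C3-C9 and 1.65 Å for C5-C6 at the transition state. As a yardstick, the ring in the product has C5-C6 measuring 1.50 Å at the product end of the path and C3-C9 measuring 1.53 Å.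

How far has each bond come? Bond orders are Wiberg bond orders in the IAO basis and charges are IAO charges, at B3LYP-D3(BJ)/def2-SVP. C5-C6 stands at 65% of its change in bond order at the transition state, while C3-C9 stands at 24% of its change in bond order. Along the path C5-C6 changes before C3-C9. The imbalance between the two bonds carries a number of its own, a synchronicity of 0.54 at the transition state. Does the path pause anywhere on the way? In the calculation, along the path the bonds change in one stage.

And where between the two ends does the saddle point lie? This is a central transition state, and the two forming bonds have made 45% of their change in bond order on average at the transition state.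

Now the climb. Unless something else is named, barriers are counted from the complex of the two partners and given in electronic energy, in the gas phase, at ωB97X-D/def2-SVP//B3LYP-D3(BJ)/def2-SVP. The calculation gives a barrier of 33.7 kcal/mol at ωB97X-D/def2-SVP//B3LYP-D3(BJ)/def2-SVP in the gas phase, in electronic energy, above the complex of the two partners. For the end of the step, there is a reaction energy of -47.8 kcal/mol at ωB97X-D/def2-SVP//B3LYP-D3(BJ)/def2-SVP in the gas phase, in electronic energy, between the minima at the two ends of the path. On the same geometries the more reliable ωB97M-V/def2-TZVP gives this step a reaction energy of -39.5 kcal/mol.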